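`C[S@:5](=[O:8])[C:2](C)(C)[CH2:4]c1c(F)c(F)c(F)c(F)c1F>>C[S:5][OH:8].C[C:2](C)=[CH:4]c1c(F)c(F)c(F)c(F)c1F`

`COC(OC)[CH2:4][C:2](C)(C)[S@:5](C)=[O:8]>>COC(OC)[CH:4]=[C:2](C)C.C[S:5][OH:8]`

The two reactions drawn here belong to one class: read from left to right, each is a sulfoxide syn elimination.

One group separates the two structures, and it stands on C4: the pentafluorophenyl member carries there a benzene ring whose other five positions hold fluorine, and the dimethoxymethyl member carries a carbon bearing two methoxy groups and one hydrogen. The rest of the two reactants is the same. C4 is a methylene carbon, bonded to C2 and holding two hydrogens, one of them H4. C2 is a quaternary carbon bearing two methyl groups, C4 and S5. S5 is the sulfoxide sulfur, and its other partners are a methyl group and O8. In both members H4 passes from carbon to oxygen: H4-O8 forms, H4-C4 breaks and C2-S5 breaks, while C4-C2 rises to a double bond. The changed group is bonded directly to C4, an atom that gives up H4 and ends as an alkene carbon. The fluorines and the methoxy groups themselves take part in no drawn bond change. Each reaction gives two products. One is a small molecule in which S5 keeps its methyl group and is singly bonded to O8, which now carries the former H4. The other is an alkene, with C2 bearing its two methyl groups and C4 bearing the changed group and one hydrogen.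

The geometries come from B3LYP-D3(BJ)/def2-SVP for both levels; electronic energy and the gas phase apply to every barrier here; at 1.0 kcal/mol or less a gap counts as too close to call; both members' barriers are counted from the reactant at its lowest located minimum.

At M06-2X/def2-TZVP the calculation gives 33.2 kcal/mol for the pentafluorophenyl member and 31.5 kcal/mol for the dimethoxymethyl member: the two lie 1.7 kcal/mol apart, and the dimethoxymethyl member has the lower barrier.

The barriers at ωB97M-V/def2-TZVP are 34.6 kcal/mol for the pentafluorophenyl member and 33.0 kcal/mol for the dimethoxymethyl member; the dimethoxymethyl member's is the lower by 1.6 kcal/mol.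

The pentafluorophenyl member's barrier moves by +1.4 kcal/mol from M06-2X/def2-TZVP to ωB97M-V/def2-TZVP, the dimethoxymethyl member's by +1.5 kcal/mol; the gap between the two, counted as the dimethoxymethyl member's barrier less the pentafluorophenyl member's, changes from -1.7 kcal/mol to -1.6 kcal/mol, by 0.1 kcal/mol.

Over 72 counted pairs, made of 66 reactions of this class, the sizes of the moves have these medians: 1.7 kcal/mol for a barrier, 0.1 kcal/mol for a gap; for eight of ten gaps the move is 0.4 kcal/mol or less; where the gap is called at M06-2X/def2-TZVP, in 55 pairs, the order holds at ωB97M-V/def2-TZVP in 55, turns in none and is too close to call in none; this pair is among those counted.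

Where a further pair of the class comes in, what the gap is at M06-2X/def2-TZVP serves as the estimate at ωB97M-V/def2-TZVP, and eight of ten stay within 0.4 kcal/mol of that; against a gap's 0.1 kcal/mol, a barrier's own median move is 1.7 kcal/mol: twice as much or more; these numbers leave aside how near either level comes to the truth.

This pair's own move of the gap, 0.1 kcal/mol, lies within the 0.4 kcal/mol that covers eight cases of ten; the order of the two holds, with the dimethoxymethyl member the lower at M06-2X/def2-TZVP as at ωB97M-V/def2-TZVP.

How often such an estimate holds was counted on some computed cases of the class; for further cases it may hold less often.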